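In `CNC(=O)[C@H]1C[C@@H:4]2[CH:9]=[CH:6][C@@:3]1(C(=O)OC)[C:8](=O)[O:1]2>>CNC(=O)[C@H]1C[CH:4]=[CH:9][CH:6]=[C:3]1C(=O)OC.O=[C:8]=[O:1]`, the bonds to be broken are C3-C8 and C4-O1, and no two atoms that stand apart on the left come to be bonded on the right.

The step drawn here, read from left to right, is a retro-Diels-Alder loss of carbon dioxide from the bicyclic adduct of a 2-pyrone and an alkene.

What is the molecule on the left? The reactant `CNC(=O)[C@H]1C[C@@H:4]2[CH:9]=[CH:6][C@@:3]1(C(=O)OC)[C:8](=O)[O:1]2` has two bridgehead atoms, C3 and C4, joined by three bridges of two atoms each. One bridge is C6 and C9, with a double bond between them. One is C8 and O1, the lactone bridge, in which C8 also carries a carbonyl oxygen. The third is a ring carbon bearing the methylamide group and a methylene group; the ring carbon is bonded to C3, and the methylene group to C4.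

What else sits at the two bridgeheads? C3 carries the methyl ester group. C4 carries one hydrogen.

What comes away? C8 departs with O1 and its carbonyl oxygen as carbon dioxide, `O=[C:8]=[O:1]`, and O1-C8 rises to a double bond.

What is left of the bicycle? C3-C6 rises to a double bond, C9-C4 rises to a double bond, and C6-C9 drops to a single bond. The product `CNC(=O)[C@H]1C[CH:4]=[CH:9][CH:6]=[C:3]1C(=O)OC` is a six-membered carbon ring with two double bonds joined through C6 and C9. The ester group now stands on a doubly bonded carbon, and C3 and C4 each have three neighbours.

Every structure stays as optimised in the gas phase; a solvent model changes the energy alone; the level is B3LYP-D3(BJ)/def2-SVP throughout, and the kind of energy is electronic; the zero of every barrier is the reactant at its lowest located minimum.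

This step's barrier is 28.7 kcal/mol in the gas phase and 27.9 kcal/mol in a conductor-like polarizable continuum model of acetonitrile; the shift with the change of medium is -0.8 kcal/mol.

Looking at all 400 counted steps of this class, eight of ten shifts lie from -2.4 kcal/mol to -0.8 kcal/mol, around a median of -1.8 kcal/mol; this step, itself counted, lies at the upper edge of that span.

Where a further step of this class comes in, the barrier in the gas phase less 1.8 kcal/mol serves as the estimate of the one in the conductor-like model of acetonitrile; that estimate has a margin of 1.0 kcal/mol (so far does the span reach from its median); no error of a continuum model is in that margin, only the spread of the shift; more than half of the median shift is margin here (1.0 kcal/mol of 1.8 kcal/mol): the direction carries to a further step, the size much less so.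

For the step at hand, 28.7 kcal/mol less 1.8 kcal/mol gives 26.9 kcal/mol, beside 27.9 kcal/mol computed in the conductor-like model of acetonitrile, a distance of 1.0 kcal/mol, inside the margin; the barrier in the gas phase, left as it is, lies 0.8 kcal/mol from the value computed in the conductor-like model of acetonitrile: nearer than the rule's estimate. This step's gas-phase barrier is better taken from ωB97M-V/def2-TZVP, which on the same geometries gives 35.9 kcal/mol.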